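In `C[C:6]#[N+:8][N-:3][C:2](c1ccc(C(F)(F)F)cc1)=[CH2:1]>>C[C:6]1=[N:8][N:3]=[C:2](c2ccc(C(F)(F)F)cc2)[CH2:1]1`, a methyl group sits on C6, and an aryl ring with a trifluoromethyl group para to its point of attachment sits on C2. C1 carries two hydrogens and nothing else, a plain methylene end. The starting material is an open chain of five atoms with those groups on it. C6 is joined to N8 by a triple bond, and N8 carries a formal positive charge. N8 is joined by a single bond to N3, which carries a formal negative charge. N3 is joined by a single bond to C2, and C2 is joined to C1 by a double bond. The two carbon ends of the chain are C6 and C1, and those are the atoms that meet. The C6-C1 bond forms in this step and closes the chain on itself. In the same step C6-N8 goes from a triple to a double bond, C2-C1 drops to a single bond, and N3-C2 rises to a double bond. The product is a five-membered ring with two nitrogens side by side and no formal charges. In it, C1 is a ring methylene standing between C2 and C6.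

We have computed 36 reactions of this reaction's class ourselves and counted them into a card (a summary in numbers, counted over reactions of one class); as drawn, each of them is a 1,5-electrocyclisation of an N-vinyl nitrile imine; all of them start from an N-vinyl nitrile imine with methyl on the nitrile carbon and a group on the vinyl carbon that bears nitrogen. Electronic energies throughout, at ωB97M-V/def2-TZVP//B3LYP-D3(BJ)/def2-SVP in the gas phase; barriers are measured from the minimum at the reactant end of the path. With 14.4 kcal/mol as their median, eight of ten of the card's barriers fall between 12.4 kcal/mol and 15.4 kcal/mol. Estimating each member by the median of all the others gives a mean absolute error of 0.9 kcal/mol, and 86% of the members come out within two kcal/mol. Without this reaction in the count the card's median, its estimate, is 14.3 kcal/mol. Computed for this reaction itself, the barrier is 14.5 kcal/mol. This reaction's barrier falls inside the span of eight of ten of the card's barriers. The estimate stands 0.2 kcal/mol too low, which is smaller than the 0.9 kcal/mol that the card errs by on the mean. At the saddle point, eight of ten of the card's reactions show C6-C1 at 2.40 Å to 2.48 Å; estimate 2.41 Å, calculation 2.42 Å.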